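On seeing the two structures, the forecaster thought of a step in which all the changes happen at once around a ring. The structures themselves are `[H]/N=C(\C)N` and `CC(C)C=O`, and the product is `C=C(N)NC(O)C(C)C`. With labels the step is `[H]/[N:1]=[C:8](/N)[CH3:2].CC(C)[CH:7]=[O:3]>>CC(C)[CH:7]([OH:3])[NH:1][C:8](N)=[CH2:2]`. Reading the drawing, C7-N1 forms, O3-H2 forms and C2-H2 breaks. The six reacting atoms N1, C8, C2, H2, O3 and C7 close a ring at the transition state.

What did the forecaster make of this? The forecaster reasoned that the lone pair on N1 would attack the carbonyl carbon C7 while H2 moved from C2 to O3. It reasoned that the second amino group on C8 would push electron density toward N1, and that this should make the nitrogen a good nucleophile. The forecaster expected the new bond from nitrogen to carbon to be the more developed one at the saddle point, so its length there should already be rather close to a bonded value. The hydrogen was expected to lie about midway between C2 and O3, and the forecaster inferred the oxygen-hydrogen distance from that. The forecaster mistook the methyl carbon-hydrogen bond, which is α to the carbon-nitrogen double bond, for an unactivated one and judged its cleavage to be the costly part, and it reasoned that this cost would set the size of the barrier despite the help from the nitrogen lone pair. The isopropyl group on C7 was thought to add a small amount to the barrier. With one bond ahead and the other midway, the forecaster concluded that the transition state should be central.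

What has to be known before any of this can be weighed? To begin with, the names: partner A is `CC(C)[CH:7]=[O:3]`, which bears O3 and C7, and partner B is `[H]/[N:1]=[C:8](\[CH3:2])N`, which bears N1, C2, H2 and C8. Then the geometry of the saddle point, and whether it is a true one. The optimised structure has a single imaginary frequency of 1244i cm-1. Which atoms move in that mode? The answer for the hydrogen is that of the stretching of the three forming and breaking bonds in the imaginary mode, O3-H2 makes up 54%, and of the stretching of the three forming and breaking bonds in the imaginary mode, C2-H2 makes up 45%.

How long is the new bond from nitrogen to carbon? The saddle point shows C7-N1 measuring 1.76 Å at the transition state, against C7-N1 measuring 1.47 Å at the product end of the path. On that distance, the blind forecast of 1.70 Å for C7-N1 at the transition state was 0.06 Å too short, which counts as a hit. Where does the hydrogen sit? In the same structure one finds O3-H2 measuring 1.31 Å and C2-H2 measuring 1.33 Å. The forecast of 1.30 Å for O3-H2 was 0.01 Å too short, which counts as a hit.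

Lengths alone do not tell how far a bond has changed, and a second measure is needed. Its definition comes with it: the bond orders are of Wiberg's kind, in the IAO basis and the charges are IAO charges, at B3LYP-D3(BJ)/def2-SVP. By that measure C7-N1 stands at 64% of its change in bond order at the transition state, while O3-H2 stands at 43% of its change in bond order and C2-H2 stands at 48% of its change in bond order. What of the three bonds as a group? The calculation finds that on average the three forming and breaking bonds stand at 51% of their change in bond order. As to the place of the saddle point on the path, the blind forecast that the transition state would be central holds: the saddle point is central.

Does charge pass between the two molecules on the way? At this point partner A has taken up 0.27 e of charge at the transition state. On the oxygen that receives the hydrogen there is a charge of -0.40 e on O3 at the reactant end of the path and then a charge of -0.56 e on O3 at the transition state.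

How high is the barrier, and what is it made of? A convention is needed here: energies are given in electronic energy at ωB97M-V/def2-TZVP//B3LYP-D3(BJ)/def2-SVP in the gas phase, unless something else is named, and a barrier is counted from the separated molecules. Bending the two molecules into their shapes at the saddle point has a price, and the electronic distortion energy of partner A at B3LYP-D3(BJ)/def2-SVP in the gas phase, 25.0 kcal/mol, is smaller than that of partner B, 37.3 kcal/mol. Set against that cost stands an electronic interaction energy of -38.6 kcal/mol between the two distorted partners at the transition state at B3LYP-D3(BJ)/def2-SVP in the gas phase. How does the height depend on the method used for the energy? One answer is a barrier in electronic energy above the separated molecules at B3LYP-D3(BJ)/def2-SVP in the gas phase that comes to 23.8 kcal/mol. Another is a barrier in electronic energy above the separated molecules at M06-2X/def2-TZVP//B3LYP-D3(BJ)/def2-SVP in the gas phase that comes to 29.6 kcal/mol. The third method yields a barrier in electronic energy above the separated molecules at ωB97M-V/def2-TZVP//B3LYP-D3(BJ)/def2-SVP in the gas phase that comes to 30.6 kcal/mol. For this height, the blind forecast of 32.0 kcal/mol for the barrier in electronic energy above the separated molecules at ωB97M-V/def2-TZVP//B3LYP-D3(BJ)/def2-SVP in the gas phase was 1.4 kcal/mol too high, which counts as a hit.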